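The step as drawn is `c1c(c(OC)c(cc1/[CH:5]=[CH:7]/[C:1](N1CCCC1=O)=O)OC)OC.C([S-:9])CO>>COc1c(OC)cc(cc1OC)[C@@H:5](/[CH:7]=[C:1](/[O-])N1C(CCC1)=O)[S:9]CCO`.

C5 carries a benzene ring with three methoxy groups and is doubly bonded to C7. C7 carries one hydrogen and is joined to C1. C1 is a carbonyl carbon bonded to a ring nitrogen. That ring has five members and holds a second carbonyl group. S9 carries the negative formal charge and a hydroxyethyl group. The partner that holds C5 is the substrate, and the partner that holds S9 is the hydroxyethanethiolate.

Which bonds change between the two sides? C5-S9 forms. C5-C7 turns into a single bond, C7-C1 becomes double, and the double bond from C1 to its oxygen becomes single. In the product the oxygen on C1 bears the negative formal charge. This is a conjugate addition of a thiolate to an unsaturated carbonyl compound.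

How close are S9 and C5 at the saddle point? The optimised structure shows C5-S9 measuring 2.35 Å in the transition state.

The next question concerns the bonds themselves, and for it and the one behind it, GFN2-xTB yielded the Wiberg bond orders and the charges. How far has each bond changed in this one picture? The calculation finds C5-S9 with a bond order of 0.41 at the saddle point, C5-C7 with a bond order of 1.41 and C7-C1 with a bond order of 1.27.

Which partner gives electrons to the other? In the calculation, the hydroxyethanethiolate has given up electron density at the saddle point, and the substrate has taken up electron density at the transition state.

That leaves the energies: how high is the step, and where do its two sides lie against each other?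

The origin of the structures and energies is OrbMol v2 (a neural network potential). The potential approximates ωB97M-V with def2-TZVPD. Geometries and energies both carry a correction from a small network taught on similar steps at the potential's target DFT level.

For the numbers that come now, barriers start from the two partners' complex, in gas-phase electronic energy. This step has a 10.1 kcal/mol barrier. On the product side it comes out with a 7.1 kcal/mol reaction energy, from start to end of the path. The start is one located arrangement of the partners, in one conformer, which need not be the lowest.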